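`COC(OC)[C@H:5]([CH:2]=[CH2:7])[N+:1](C)(C)[O-:6]>>COC(OC)/[CH:5]=[CH:2]/[CH2:7][O:6][N:1](C)C`

`C[N+:1](C)([C@@H:5](c1ccccc1Cl)[CH:2]=[CH2:7])[O-:6]>>C[N:1](C)[O:6][CH2:7]/[CH:2]=[CH:5]/c1ccccc1Cl`

Read from left to right, both reactions drawn here are of one class: each is a [2,3]-Meisenheimer rearrangement of an allylic amine oxide.

Same in both, the dimethoxymethyl member and the 2-chlorophenyl member: an amine oxide nitrogen, N1, with two methyl groups and a formal plus charge, bonded to O6, which has a formal minus charge. The fourth bond from N1 goes to C5. C5 also holds a vinyl group, with C2 double-bonded to the terminal methylene carbon C7. Read along the chain, the reacting stretch is O6, N1, C5, C2, C7.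

Bond changes, the same for both: C7-O6 forms and C5-N1 breaks. C7-C2 drops to a single bond, and C2-C5 rises to a double bond. The nitrogen-oxygen bond stays.

The one change between the two is the group on C5. In the dimethoxymethyl member, C5 holds a carbon with two methoxy groups and one hydrogen. In the 2-chlorophenyl member, C5 holds a benzene ring with chlorine ortho to the point of attachment. Either way, the group sits directly on an atom that loses a bond.

Each product is neutral: N1 with its two methyl groups on O6, O6 on C7, and the alkene between C2 and C5 drawn trans, with the member's group at the C5 end.

The zero of both barriers is the reactant at its lowest located minimum; electronic energy and the gas phase apply to every barrier here; one set of geometries, from B3LYP-D3(BJ)/def2-SVP, serves both levels; which barrier is the lower is said only for gaps over 1.0 kcal/mol.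

The dimethoxymethyl member's barrier stands at 9.5 kcal/mol and the 2-chlorophenyl member's at 7.1 kcal/mol at B3LYP/def2-SVP: the 2-chlorophenyl member has the lower barrier, by 2.4 kcal/mol.

At B3LYP-D3(BJ)/def2-SVP one finds a barrier of 8.9 kcal/mol for the dimethoxymethyl member and of 7.0 kcal/mol for the 2-chlorophenyl member: the two lie 1.9 kcal/mol apart, and the 2-chlorophenyl member has the lower barrier.

With the change of level the dimethoxymethyl member's barrier moves by -0.6 kcal/mol and the 2-chlorophenyl member's by -0.1 kcal/mol: the gap (the 2-chlorophenyl member's barrier less the dimethoxymethyl member's) goes from -2.4 kcal/mol to -1.9 kcal/mol and so moves by 0.5 kcal/mol.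

Taking the counted pairs of the class together, 68 pairs of 48 reactions, a barrier's move has a median size of 0.7 kcal/mol, a gap's move one of 0.4 kcal/mol, and eight of ten gaps move by no more than 0.6 kcal/mol; 39 of the pairs have a gap that is called at B3LYP/def2-SVP: at B3LYP-D3(BJ)/def2-SVP the order is kept in 33 of these, turned round in none and too close to call in 6; this pair is one of those counted.

Where a further pair of the class comes in, the estimate of the gap at B3LYP-D3(BJ)/def2-SVP is the gap at B3LYP/def2-SVP, to within 0.6 kcal/mol in eight cases of ten; the barriers themselves move somewhat further: 0.7 kcal/mol in the median against 0.4 kcal/mol, less than twice as far; the 0.6 kcal/mol comes from the spread of the gaps' moves and says nothing of the error of either level.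

With 0.5 kcal/mol, the move of this pair's gap lies within the allowance of 0.6 kcal/mol; and the order stands: the lower barrier is the 2-chlorophenyl member's at B3LYP/def2-SVP and at B3LYP-D3(BJ)/def2-SVP.

How often such an estimate holds was counted on some computed cases of the class; for further cases it may hold less often.

On the same geometries the more reliable ωB97M-V/def2-TZVP gives barriers of 19.9 kcal/mol for the dimethoxymethyl member and 15.9 kcal/mol for the 2-chlorophenyl member.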